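Look at the step on the board: `CC(C)C[C:6]1=[CH:2][CH2:1][C:7](=O)[O:4][C@H:9]1C>>CC(C)C/[C:6]([CH:2]=[CH2:1])=[CH:9]/C.O=[C:7]=[O:4]`. Start with the neighbours of the reacting atoms. The ring has six atoms. C6 carries the isobutyl group and is double-bonded to C2. C9 carries a methyl group and is bonded to the ring oxygen O4. C7 is the carbonyl carbon, bonded to O4 and to the methylene carbon C1, and C1 is joined to C2. What has to change? C1-C7 and C9-O4 break, so the ring opens and carbon dioxide leaves. C1-C2 rises to a double bond, C6-C9 rises to a double bond, O4-C7 rises to a double bond, and C2-C6 drops to a single bond.

As drawn, from left to right, this step is a retro-hetero-Diels-Alder loss of carbon dioxide from a 3,6-dihydro-2-pyranone to a diene.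

So how high is the saddle point on the way? And how many numbers can that one saddle point carry? What follows is electronic energy at ωB97M-V/def2-TZVP on geometries from B3LYP-D3(BJ)/def2-SVP in the gas phase wherever nothing else is named, with each barrier counted from the reactant at its lowest located minimum. For this step, the calculation finds a barrier in electronic energy above the reactant at its lowest located minimum at ωB97M-V/def2-TZVP//B3LYP-D3(BJ)/def2-SVP in the gas phase that comes to 50.1 kcal/mol.

Now change the kind of energy. Zero-point energy is the vibrational energy a molecule keeps even in its ground vibrational state. Where does the saddle point stand with it included? You get a barrier in electronic energy with zero-point energy above the reactant at its lowest located minimum at ωB97M-V/def2-TZVP//B3LYP-D3(BJ)/def2-SVP in the gas phase that comes to 47.7 kcal/mol. Enthalpy comes next, with a barrier in enthalpy above the reactant at its lowest located minimum at ωB97M-V/def2-TZVP//B3LYP-D3(BJ)/def2-SVP in the gas phase that comes to 47.8 kcal/mol. And free energy? The harmonic treatment brings a barrier in free energy (harmonic, 1 atm) above the reactant at its lowest located minimum at ωB97M-V/def2-TZVP//B3LYP-D3(BJ)/def2-SVP in the gas phase that comes to 48.4 kcal/mol. Treat the low modes after Grimme and you have a barrier in free energy (low modes after Grimme, 1 atm) above the reactant at its lowest located minimum at ωB97M-V/def2-TZVP//B3LYP-D3(BJ)/def2-SVP in the gas phase that comes to 47.9 kcal/mol. What about the standard state? The harmonic treatment now gives a barrier in free energy (harmonic, 1 M) above the reactant at its lowest located minimum at ωB97M-V/def2-TZVP//B3LYP-D3(BJ)/def2-SVP in the gas phase that comes to 48.4 kcal/mol. With the low modes after Grimme, you arrive at a barrier in free energy (low modes after Grimme, 1 M) above the reactant at its lowest located minimum at ωB97M-V/def2-TZVP//B3LYP-D3(BJ)/def2-SVP in the gas phase that comes to 47.9 kcal/mol.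

What happens if you swap the method used for the energy? The barrier in electronic energy above the reactant at its lowest located minimum in the gas phase, always with the saddle point and the minima on both sides as optimised at B3LYP-D3(BJ)/def2-SVP, comes to 42.8 kcal/mol at B3LYP-D3(BJ)/def2-SVP, 43.5 kcal/mol at B3LYP/6-31G(d), 49.8 kcal/mol at M06-2X/6-311+G(d,p), 50.8 kcal/mol at ωB97X-D/def2-SVP and 50.1 kcal/mol at ωB97M-V/def2-TZVP. How far does each one sit from the level of the geometries? Here is the nearest name on the list: in electronic energy in the gas phase, the change from B3LYP-D3(BJ)/def2-SVP to B3LYP/6-31G(d)//B3LYP-D3(BJ)/def2-SVP moves the barrier, counted from the reactant at its lowest located minimum, by 0.7 kcal/mol, which counts as about the same. Turning to the next functional, in electronic energy in the gas phase, the change from B3LYP-D3(BJ)/def2-SVP to M06-2X/6-311+G(d,p)//B3LYP-D3(BJ)/def2-SVP raises the barrier, counted from the reactant at its lowest located minimum, by 6.9 kcal/mol. For the third, in electronic energy in the gas phase, the change from B3LYP-D3(BJ)/def2-SVP to ωB97X-D/def2-SVP//B3LYP-D3(BJ)/def2-SVP raises the barrier, counted from the reactant at its lowest located minimum, by 8.0 kcal/mol.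

One setting remains, the surroundings of the molecule. Take the polar continuum runs one at a time, and you find that going from the gas phase to a conductor-like polarizable continuum model of acetonitrile at B3LYP-D3(BJ)/def2-SVP, in electronic energy, lowers the barrier, counted from the reactant at its lowest located minimum, by 2.5 kcal/mol. With the second model for that solvent, going from the gas phase to the SMD (solvation model based on density) continuum model of acetonitrile at B3LYP-D3(BJ)/def2-SVP, in electronic energy, lowers the barrier, counted from the reactant at its lowest located minimum, by 2.0 kcal/mol. Now take the other solvent: going from the gas phase to a conductor-like polarizable continuum model of toluene at B3LYP-D3(BJ)/def2-SVP, in electronic energy, lowers the barrier, counted from the reactant at its lowest located minimum, by 1.2 kcal/mol. Its second model completes the set, and going from the gas phase to the SMD (solvation model based on density) continuum model of toluene at B3LYP-D3(BJ)/def2-SVP, in electronic energy, moves the barrier, counted from the reactant at its lowest located minimum, by 0.8 kcal/mol, which counts as about the same.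

Where does the step lead? The path ends with a 1.5 kcal/mol reaction energy in electronic energy between the minima at the two ends of the path at B3LYP-D3(BJ)/def2-SVP in the gas phase. The calculation also has a 3.2 kcal/mol reaction energy in electronic energy between the minima at the two ends of the path at ωB97M-V/def2-TZVP//B3LYP-D3(BJ)/def2-SVP in the gas phase.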